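`COC(OC)[CH2:5][OH:4].C[N:6]=[CH2:1]`

Two methoxy groups sit on the carbon next to C5, the carbinol carbon of the alcohol `COC(OC)[CH2:5][OH:4]`. That neighbouring carbon bears one hydrogen as well. C5 itself bears two hydrogens, H5 among them, and the hydroxyl oxygen O4, which carries H4. The imine `C[N:6]=[CH2:1]` has two hydrogens on its methylene end C1, and a methyl group sits on N6, the other atom of the double bond. Both molecules are open chains with no formal charge. In the reaction as drawn, two hydrogens cross from the alcohol to the imine. The bond H5-C5 breaks and the bond H5-C1 forms, which carries H5 from the carbinol carbon to the methylene end. The bond O4-H4 breaks and the bond H4-N6 forms, which carries H4 from the oxygen to the nitrogen. C5-O4 rises to a double bond, and C1-N6 drops to a single bond. The products are the aldehyde `COC(OC)[CH:5]=[O:4]`, whose C5 now bears one hydrogen, and the amine `C[NH:6][CH3:1]`, whose C1 is now a methyl carbon and whose N6 now bears a hydrogen and two methyl groups. The numbers of 54 reactions of our own computing, each, as drawn, an uncatalysed transfer of two hydrogens from an alcohol to an imine, stand together on a card (a summary in numbers, counted over reactions of one class) of this reaction's class; they all pair an alkanol, a primary alcohol, or a secondary alcohol with a methyl group on the carbinol carbon, with an imine of formaldehyde, an N-methyl aldimine of another aldehyde or an imine of acetone; each holds 7 to 11 non-hydrogen atoms in all. The level is ωB97M-V/def2-TZVP//B3LYP-D3(BJ)/def2-SVP in the gas phase, the energies are electronic, and a barrier counts from the separated molecules. The card's median barrier is 29.4 kcal/mol, and eight of ten of its barriers lie between 28.1 kcal/mol and 31.3 kcal/mol. On its own members, one left out at a time, the card's estimate errs by 1.0 kcal/mol on the mean and stays within two kcal/mol for 85% of them. This reaction's own estimate, made without it, is 29.5 kcal/mol. The calculation on this reaction itself puts the barrier at 29.1 kcal/mol. Of the card's barriers eight in ten fill a range, and this one lies inside it. The estimate stands 0.4 kcal/mol too high, which is smaller than the 1.0 kcal/mol that the card errs by on the mean. At the saddle point, in eight of ten of the card's reactions H5-C1 measures between 1.51 Å and 1.54 Å; the card's estimate is 1.53 Å, the calculated length 1.54 Å; in eight of ten of the card's reactions H4-N6 measures between 1.10 Å and 1.16 Å; the card's estimate is 1.14 Å, the calculated length 1.14 Å; in eight of ten of the card's reactions H5-C5 measures between 1.26 Å and 1.29 Å; the card's estimate is 1.28 Å, the calculated length 1.26 Å; in eight of ten of the card's reactions O4-H4 measures between 1.32 Å and 1.47 Å; the card's estimate is 1.38 Å, the calculated length 1.37 Å.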